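In `Cl[C:2][CH2:1]c1cccnc1>>Cl/[CH:2]=[CH:1]/c1cccnc1`, H1-C2 forms and H1-C1 breaks. As drawn, from left to right, this step is a 1,2-shift of hydrogen in a singlet carbene. The reactant, `Cl[C:2][CH2:1]c1cccnc1`, is a neutral open-chain carbene with a pyridine ring at one end. C2 is its carbene carbon: as drawn it has two neighbours, the chlorine atom and C1, and it carries no hydrogen. C1 is a saturated carbon with four neighbours: C2, a carbon of the ring, the hydrogen H1 and one further, unnamed hydrogen. The ring has six atoms, five carbons and one nitrogen, and the ring carbon bonded to C1 is separated from the nitrogen by one ring carbon. C1 and C2 are directly bonded. H1 therefore passes between neighbouring atoms, and it is the one atom that changes its partner. The chlorine stands on the carbon that receives H1, the ring stands on the carbon that gives it up, and the unnamed hydrogen stays on C1. Neither side of the arrow carries a formal charge. In the product, `Cl/[CH:2]=[CH:1]/c1cccnc1`, C1-C2 rises to a double bond, the new H1-C2 bond gives C2 its third neighbour, and C1 bears the ring and its remaining hydrogen. The chlorine and the ring are drawn trans across that double bond. Geometries from B3LYP-D3(BJ)/def2-SVP; on them electronic energies in the gas phase, barriers from the reactant at its lowest located minimum. This step's barrier reads 7.3 kcal/mol at B3LYP/def2-SVP and 8.6 kcal/mol at B3LYP-D3(BJ)/def2-SVP, a move by +1.3 kcal/mol. In its class, 117 steps computed alike, the same change comes to +0.3 kcal/mol in the median and to between 0.0 kcal/mol and +1.3 kcal/mol in eight of ten: this step lies at the upper edge of that span. The class's median move, +0.3 kcal/mol, is small: what counts on a next step of this class computed alike is the allowance: the barrier at B3LYP/def2-SVP with the median added came within 1.0 kcal/mol of the barrier at B3LYP-D3(BJ)/def2-SVP in eight of ten or more of these steps. On this step itself 7.3 kcal/mol with the median added gives 7.6 kcal/mol, 1.0 kcal/mol from the 8.6 kcal/mol at B3LYP-D3(BJ)/def2-SVP: within that allowance; taken as it is, the barrier at B3LYP/def2-SVP misses that at B3LYP-D3(BJ)/def2-SVP by 1.3 kcal/mol; this step is one of the 117 steps counted.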